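The forecaster could see the drawn structures, the bonds that change and the ring they make. It could see no energy, no length and no bond order. The reactant is `C=[C:2](O)/[C:6](N)=[C:4](/C)[OH:3]`, and the products are `C[C:4]#[C:6]N` and `C=[C:2](O)[OH:3]`. Reading the drawings side by side, C2-O3 forms, C6-C2 breaks and C4-O3 breaks. The hydroxyl oxygen O3 sits on C4 in the reactant and on C2 in the product. The four atoms C2, C6, C4 and O3 make up a four-membered ring at the saddle point. C6 carries the amino group, C4 the methyl group, and C2 a hydroxyl group and a methylene end.

The forecaster reasoned that a shift of oxygen around a four-membered ring, with an alkyne pushed out in the same step, should be an orbitally disfavoured thermal event. It expected the cost to be that of a forbidden step, not that of an allowed pericyclic one. The forecaster thought the substituents would soften this. The amino group was expected to steady positive character on C6, and the hydroxyl group on C2 was expected to do the same there as the oxygen arrives. The forecaster pictured some charge separation in the ring, and it reasoned that bending the two-carbon unit toward a straight line would add to the cost. On lengths, the forecaster expected C4-O3 to be stretched well beyond an enol bond. It expected C6-C2 to be the longer of the two breaking bonds, since it thought carbon-carbon bonds come apart over a longer span. The forecaster assumed the new bond to oxygen would still be long, and it concluded that the transition state should be central.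

The energies are electronic energies at B3LYP-D3/TZVP in the gas phase, each side as the set optimised it, each molecule on its own: the energies and the saddle point come from the RGD1 data set, which assigned the saddle point to this reaction with a trained classifier and reports no path followed from it at a DFT level. Ours are the bond orders (Wiberg, IAO basis) and the IAO charges, at B3LYP-D3(BJ)/def2-SVP on the set's geometries.

In the four-membered ring the calculation gives C2-O3 at 1.56 Å and C6-C2 at 1.61 Å and C4-O3 at 1.95 Å at the transition state. The new C2-O3 bond is shorter than the forecaster assumed. The bond orders tell how much of each bond is there: the calculation gives a C2-O3 bond order of 0.71, a C6-C2 bond order of 0.75 and a C4-O3 bond order of 0.39. For the fourth side of the ring it gives a C6-C4 bond order of 1.84. On the two breaking bonds: the bond order of C6-C2 at the transition state, 0.75, is larger than that of C4-O3, 0.39. As shares of the whole change, C4-O3 has made 62% of its change in bond order at the transition state, and C6-C2 has made 29% of its change in bond order. On these two: C4-O3 is further along than C6-C2 at the transition state. For the oxygen's two bonds, C2-O3 has made 65% of its change in bond order at the transition state, and C2-O3 and C4-O3 are about equally far along at the transition state. Over the ring, the three forming and breaking bonds have made 52% of their change in bond order on average at the transition state. The charges in the ring come out as 0.39 e on C2 and -0.47 e on O3, with 0.07 e on C6 and 0.04 e on C4.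

Now the energies. The calculation gives an 89.9 kcal/mol barrier above the reactant. For the two products it gives a reaction energy of 40.4 kcal/mol. The way back has a 49.4 kcal/mol reverse barrier above the separate products.

On the carbon-oxygen bond that breaks: the blind forecast of 1.90 Å for C4-O3 at the transition state is 0.05 Å shorter than the calculated value and counts as a hit. On the carbon-carbon bond that breaks: the forecast of 2.05 Å for C6-C2 is 0.44 Å longer than the calculated value. On the position of the saddle point: the blind forecast that the transition state would be central holds: this is a central transition state. On the height: the blind forecast of 55.0 kcal/mol for the barrier lies 34.9 kcal/mol under the calculated value.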